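Start with what sits on the reacting atoms in `CC[CH:3]=[C:8]=O.CC(C)(C)C=[C:6]=[O:7]>>CC[C@H:3]1[C:8](=O)[O:7]/[C:6]1=C\C(C)(C)C`. Which groups do you see? In `CC[CH:3]=[C:8]=O`, ethylketene, C3 carries an ethyl group and one hydrogen and is double-bonded to C8, the carbon that holds the ketene oxygen. In `CC(C)(C)C=[C:6]=[O:7]`, tert-butylketene, C6 is double-bonded to O7 on one side and, on the other, to an unlabelled carbon bearing one hydrogen and the tert-butyl group.

As drawn, from left to right, this step is a [2+2] cycloaddition of two ketenes to a 4-alkylidene beta-lactone (the diketene type).

And the product? It is `CC[C@H:3]1[C:8](=O)[O:7]/[C:6]1=C\C(C)(C)C`, and it contains a four-membered ring. What is new in it? You find two new bonds: C3-C6 forms and C8-O7 forms. What is gone? No bond is lost outright: C3-C8 drops to a single bond, and C6-O7 drops to a single bond. What do the reacting atoms carry on the product side? C3 is a stereocentre as drawn, with the ethyl group and a hydrogen beside its two ring bonds. C6 has an exocyclic double bond to the carbon bearing the tert-butyl group, and C8 is a carbonyl carbon.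

A reaction energy is the difference between the separate, relaxed molecules of the two sides; electronic energies in the gas phase are used throughout; the two levels differ in how the energy is computed, not in the structures: the geometries are those of B3LYP-D3(BJ)/def2-SVP. This step's reaction energy reads -31.0 kcal/mol at B3LYP-D3(BJ)/def2-SVP and -24.0 kcal/mol at B3LYP-D3(BJ)/def2-TZVP; that is a shift of +7.0 kcal/mol. Among the 134 steps counted for this class, the same change of level shifts the reaction energy by +6.4 kcal/mol in the median, by +5.9 kcal/mol to +7.2 kcal/mol in eight of ten; this step, not one of those counted, lies inside that span. Given a further step of the class, add 6.4 kcal/mol to the value at B3LYP-D3(BJ)/def2-SVP, and the result estimates that step's reaction energy at B3LYP-D3(BJ)/def2-TZVP, with a margin of 0.8 kcal/mol, that span's farthest reach from its median; that margin is on the change of level alone. On this step: -31.0 kcal/mol plus 6.4 kcal/mol gives -24.6 kcal/mol; at B3LYP-D3(BJ)/def2-TZVP the calculation gives -24.0 kcal/mol, a gap of 0.6 kcal/mol, inside the margin. For steps of this kind the more reliable ωB97M-V/def2-TZVP puts the reaction energy about 7 kcal/mol lower than B3LYP-D3(BJ)/def2-TZVP does, which would make it about -31 kcal/mol for this step.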